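Student: In what sequence do the bonds change when `[H]/N=C(/C)CN(N)/C(N)=N/[H]` rearranges to `[H]/N=C(\N)NC1(C)CN1N`, and how high is the climb?

Tutor: Let us begin with the drawing, `[H]/N=[C:1](\N)[N:6](N)C/[C:7](C)=[N:2]\[H]>>[H]/N=[C:1](\N)[NH:2][C:7]1(C)C[N:6]1N`. C1 is the carbon of an amidine unit: it carries a doubly bonded nitrogen with one hydrogen, an amino group, and N6. N6 itself bears an amino group and a methylene group. That methylene group leads on to C7, which carries a methyl group and is doubly bonded to N2, a nitrogen with one hydrogen. In the product N2 is attached to C1, and N6, the methylene carbon and C7 close up into a small ring. So the list reads like this: N6-C7 forms, C1-N2 forms, N6-C1 breaks, and C7-N2 drops to a single bond. The reacting atoms C1, N6, C7 and N2 form a ring of four atoms in the transition state.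

What would one say from the structures alone? The forecaster reasoned that a single transition state would have to carry all the bond changes, and it expected such a loaded transition state to be costly. It expected the small cyclic arrangement at the top and the small ring of the product to add to that cost. The forecaster thought that the trade of the imine double bond for new single bonds to nitrogen should offset part of that cost, and that the amidine unit would keep its conjugation. On the sequence, the forecaster pictured N2 attacking C1 as the opening event. It reasoned that N6-C1 would then loosen and that the released N6 would swing onto C7 only afterwards. The forecaster judged the ring closure to be the final event, so it expected a late transition state and a path with two stages.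

Now we walk along the path. Two conventions come before any number: energies are given in electronic energy at B3LYP-D3(BJ)/def2-SVP in the gas phase, unless something else is named, and a barrier is counted from the minimum at the reactant end of the path, and bond orders are Wiberg bond orders in the IAO basis.

Look at the reactant end and ask where N6 stands relative to C7 and to C1. The calculation gives that at 1% of the stretch of the path in which the bonds change the electronic energy at B3LYP-D3(BJ)/def2-SVP in the gas phase is 21.6 kcal/mol above the minimum at the reactant end of the path, with N6-C7 at 2.13 Å (bond order 0.08), C1-N2 at 2.72 Å (0.00), N6-C1 at 1.41 Å (1.01).

Next, look for the top of the path. The calculation gives that the transition state comes at 53% of the stretch of the path in which the bonds change. There the molecule has reached a barrier of 69.0 kcal/mol in electronic energy above the minimum at the reactant end of the path at B3LYP-D3(BJ)/def2-SVP in the gas phase. A second treatment on the same geometry gives a barrier of 65.5 kcal/mol in electronic energy above the minimum at the reactant end of the path at ωB97M-V/def2-TZVP//B3LYP-D3(BJ)/def2-SVP in the gas phase. On the height: the blind forecast of 42.0 kcal/mol for the barrier in electronic energy above the minimum at the reactant end of the path at B3LYP-D3(BJ)/def2-SVP in the gas phase came out 27.0 kcal/mol too low. On the position of the top: the blind forecast that the transition state would be late does not hold: judged by how far the bond changes have come, the transition state is central.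

How do the two bonds at N6 compare at that top? By the calculation, at the transition state, N6-C1 is less advanced than N6-C7. Each bond also has its own midpoint: N6-C7 reaches half of its change at 32% of the stretch of the path in which the bonds change, and N6-C1 reaches half of its change at 66% of that stretch. On the sequence: the blind forecast that N6-C1 would change before N6-C7 along the path does not hold: along the path N6-C1 lags behind N6-C7. On the shape of the path: the forecast that the path would run in two stages does not hold: the path runs in one stage.

Finally, go to the product end and look at the same distances once again, with the small ring and the new link from N2 to the amidine carbon in mind. The calculation gives that at 99% of the stretch of the path in which the bonds change the electronic energy at B3LYP-D3(BJ)/def2-SVP in the gas phase is 41.2 kcal/mol above the minimum at the reactant end of the path, with N6-C7 at 1.43 Å (bond order 0.95), C1-N2 at 1.46 Å (0.97), N6-C1 at 2.15 Å (0.09).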